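Let us begin with what is drawn. In `C1CC([C:9]([O:3][CH2:6][CH:2]=[CH2:5])=[CH2:1])C1` the busy atom is C9: it carries the cyclobutyl group, the oxygen O3 and a double bond out to the methylene end C1. O3 is bonded to the methylene C6, C6 is bonded to C2, and C2 is double-bonded to a second methylene end, C5. C1 and C5 carry only hydrogens, and the four-membered ring hangs on C9.

Now we count what has to change on the way to `C1CC([C:9](=[O:3])[CH2:1][CH2:5][CH:2]=[CH2:6])C1`. C1-C5 forms and O3-C6 breaks. C9-O3 rises to a double bond and C6-C2 rises to a double bond. C1-C9 drops to a single bond and C2-C5 drops to a single bond. The six atoms C1, C9, O3, C6, C2 and C5 make up the ring at the transition state. The fork here is therefore one of shape: the two paths make and break the very same bonds, and they go by the names chair and boat. Written out, each of them is `C1CC([C:9]([O:3][CH2:6][CH:2]=[CH2:5])=[CH2:1])C1>>C1CC([C:9](=[O:3])[CH2:1][CH2:5][CH:2]=[CH2:6])C1`.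

What should separate the two shapes, going by the structures alone? The forecaster reasoned that the chair would stagger the six atoms. It thought that the boat would eclipse the two ends of the array and bring the hydrogens on C1 and C5 close to each other. The forecaster judged that the cyclobutyl group on C9 would favour neither shape. The forecaster expected that the chair path would have the lower barrier, and that the gap would be the ordinary preference of an open chain, with no enlargement from the ring.

Unless something else is named, an energy here is an electronic energy at ωB97M-V/def2-TZVP on geometries from B3LYP-D3(BJ)/def2-SVP in the gas phase, and a barrier is counted from the reactant at its lowest located minimum. Take the ordering of the two paths: the blind forecast that the chair path would have the lower barrier holds: the barrier in electronic energy above the reactant at its lowest located minimum at ωB97M-V/def2-TZVP//B3LYP-D3(BJ)/def2-SVP in the gas phase on the boat path, 37.6 kcal/mol, is higher than that on the chair path, 32.5 kcal/mol. The blind forecast of 4.0 kcal/mol for the gap by which the chair path would lie below the other, both barriers taken in electronic energy above the reactant at its lowest located minimum at ωB97M-V/def2-TZVP//B3LYP-D3(BJ)/def2-SVP in the gas phase, came out 1.1 kcal/mol too small, which counts as a hit.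

Setting the two paths side by side, the barrier in electronic energy above the reactant at its lowest located minimum at ωB97M-V/def2-TZVP//B3LYP-D3(BJ)/def2-SVP in the gas phase of the boat path lies 5.1 kcal/mol above that of the chair path, and the chair path is favoured over the boat path, of the paths computed. Both paths arrive at the same product, and the reaction energy in electronic energy between the separate, relaxed molecules of the two sides at ωB97M-V/def2-TZVP//B3LYP-D3(BJ)/def2-SVP in the gas phase on the chair path, -20.4 kcal/mol, and that on the boat path, -20.4 kcal/mol, are about the same.

Now we walk up to each saddle point and look at the two bonds that define the event, C1-C5 and O3-C6. Charges are IAO charges and bond orders are Wiberg bond orders in the IAO basis, at B3LYP-D3(BJ)/def2-SVP. We take the chair first: the optimised structure has 2.35 Å for C1-C5 and 1.89 Å for O3-C6 at the chair transition state. At the chair transition state, C1-C5 is less advanced than O3-C6. The boat has 2.38 Å for C1-C5 and 1.93 Å for O3-C6 at the boat transition state, and at the boat transition state, O3-C6 is further along than C1-C5. The breaking bond can be set directly across the two shapes: O3-C6 at the chair transition state, 1.89 Å, is shorter than that bond at the boat transition state, 1.93 Å.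

Where does each saddle point stand along its path? The transition state is central in both paths. And the charges on the reacting atoms? The two paths are about the same in the charge on C1, the charge on O3, the charge on C6 and the charge on C5, all at the transition state.

Finally, the method that supplied the geometries has its own pair of barriers: the barrier in electronic energy above the reactant at its lowest located minimum at B3LYP-D3(BJ)/def2-SVP in the gas phase on the chair path, 27.6 kcal/mol, is lower than that on the boat path, 32.1 kcal/mol.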